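Both reactions start from the same molecule, `[CH2-:9]/[N+:3](C)=[CH:5]\c1ccc(F)cc1`, and both bring it together with a small alkyne carrying one hydrogen. In that first molecule, the two carbons that react, C5 and C9, sit on either side of N3. The trifluoromethyl reaction, with its reacting atoms labelled, is `C/[N+:3]([CH2-:9])=[CH:5]/c1ccc(F)cc1.FC(F)(F)[C:4]#[CH:6]>>C[N:3]1[CH2:9][CH:6]=[C:4](C(F)(F)F)[C@H:5]1c1ccc(F)cc1`. Two bonds form, C5-C4 and C9-C6, and a ring of five atoms closes with N3 in it. The chloro reaction makes the same two bonds, and in both reactions the triple bond C4-C6 ends up as a double bond in the ring, while the double bond N3-C5 drops to a single bond.

One thing differs between the two alkynes: the group on C4. The trifluoromethyl member uses `[CH:6]#[C:4]C(F)(F)F`, and the chloro member uses `[CH:6]#[C:4]Cl`. The change therefore sits directly on a reacting atom, one that gains a bond, while C6 at the other end of the alkyne keeps its hydrogen in both.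

As a synthetic chemist, I have a short list of questions. What does swapping this one group do to the barrier? What happens to the new bond at C4? Which of the two new bonds has come further, and how evenly do they change? Where does each step end?

The setting, unless another is named: electronic energy, ωB97M-V/def2-TZVP//B3LYP-D3(BJ)/def2-SVP, the gas phase, with a barrier measured from the separated molecules. Going across the pair, from the chloro member to the trifluoromethyl member the barrier in electronic energy above the separated molecules at ωB97M-V/def2-TZVP//B3LYP-D3(BJ)/def2-SVP in the gas phase goes down by 4.8 kcal/mol, from 1.0 kcal/mol to -3.8 kcal/mol.

Now for the transition states, beginning at the carbon that carries the group. Bond orders are Wiberg bond orders in the IAO basis, at B3LYP-D3(BJ)/def2-SVP. For the bond at that carbon, C5-C4 at the transition state of the chloro member, 2.55 Å, is shorter than that bond at the transition state of the trifluoromethyl member, 2.66 Å. The other new bond comes next, at the hydrogen end of the alkyne. Within each member, C5-C4 at the transition state of the chloro member, 2.55 Å, is longer than C9-C6, 2.51 Å, and C5-C4 at the transition state of the trifluoromethyl member, 2.66 Å, is longer than C9-C6, 2.52 Å. Across the pair, the two members are about the same in the C9-C6 distance and the mean share of their change in bond order that the two forming bonds have made, all at the transition state.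

Which bond has come further in each member? C9-C6 and C5-C4 are about equally far along at the transition state of the chloro member, and at the transition state of the trifluoromethyl member, C9-C6 and C5-C4 are about equally far along. How evenly do the two change overall? The synchronicity at the transition state of the trifluoromethyl member, 0.84, is smaller than that at the transition state of the chloro member, 0.93. As for the position along the path, the transition state is early in both members.

The step ends with the ring closed, and the reaction energy in electronic energy between the separate, relaxed molecules of the two sides at ωB97M-V/def2-TZVP//B3LYP-D3(BJ)/def2-SVP in the gas phase for the chloro member, -94.0 kcal/mol, and that for the trifluoromethyl member, -94.2 kcal/mol, are about the same.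

Does the C5-C4 distance at the transition state go along with the barrier in this pair?

In this pair the lower barrier in electronic energy above the separated molecules at ωB97M-V/def2-TZVP//B3LYP-D3(BJ)/def2-SVP in the gas phase goes with the longer C5-C4 distance at the transition state.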